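Question: which atoms of this step change their bonds, and where does the step stand in its class?

The carbodiimide `CCC[N:9]=[C:3]=[N:8]C` has C3 between two nitrogens, each joined to it by a double bond: N9 carries a propyl group and N8 a methyl group. Formic acid `[O:5]=[CH:1][OH:7]` has C1 carrying one hydrogen, a double bond to O5 and a single bond to O7, and O7 carries H7. The product is `CCC/[N:9]=[C:3](/[NH:8]C)[O:5][CH:1]=[O:7]`. The step drawn here, read from left to right, is an addition of a carboxylic acid to a carbodiimide over a ring of six, giving the O-acylisourea.

On the product side, two bonds are new. C3-O5 forms between the central carbon of the carbodiimide and the doubly bonded oxygen of the acid. N8-H7 forms at the nitrogen that carries the methyl group. One bond is gone: O7-H7 breaks, and H7 passes from O7 to N8. N8-C3 drops to a single bond, and O5-C1 drops to a single bond. C1-O7 rises to a double bond. In the product, C3 has three neighbours: N9, N8 and O5. O5 links C3 to C1, a formyl carbon with O7 as its carbonyl oxygen. N8 bears the methyl group and the former H7.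

Both levels are run on one set of geometries, from B3LYP-D3(BJ)/def2-SVP; the energies are electronic, in the gas phase; a reaction energy is the difference between the separate, relaxed molecules of the two sides. From B3LYP/def2-SVP to B3LYP-D3(BJ)/def2-SVP this step's reaction energy goes from -15.8 kcal/mol to -20.2 kcal/mol; that is a shift of -4.4 kcal/mol. Within the class, over 71 counted steps, shifts run from -6.2 kcal/mol to -4.8 kcal/mol in eight cases of ten, with a median of -5.4 kcal/mol; this step, not one of those counted, lies over that span. With a further step of this class in hand, take 5.4 kcal/mol off its reaction energy at B3LYP/def2-SVP to estimate the one at B3LYP-D3(BJ)/def2-SVP, give or take 0.8 kcal/mol, that span's farthest reach from its median; that margin is on the change of level alone. Worked on this step, -15.8 kcal/mol less 5.4 kcal/mol makes -21.2 kcal/mol, where B3LYP-D3(BJ)/def2-SVP gives -20.2 kcal/mol, a gap of 1.0 kcal/mol, outside the margin; the rule aside, 4.4 kcal/mol separates the value at B3LYP/def2-SVP from the value at B3LYP-D3(BJ)/def2-SVP.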